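In `[CH:6]1=[CH:2][O:3][CH2:5]1>>[CH:6]([CH:2]=[O:3])=[CH2:5]`, O3-C5 has to break, O3-C2 and C6-C5 have to gain double-bond character, and C2-C6 has to become a single bond. As drawn, from left to right, this step is a four-electron ring opening of a 2H-oxete. The reactant is a neutral ring of four atoms, running from C2 to O3, on to C5, on to C6 and back to C2. It holds one oxygen atom and three carbon atoms. C2 and C6 share the double bond of the ring, and each of them bears one hydrogen. C5 is a methylene carbon with two hydrogens, singly bonded to O3 on one side and to C6 on the other. O3 bears no hydrogen and links C2 to C5 as the ring's ether oxygen, so it stands between one alkene carbon and one saturated carbon. Hydrogen is the one kind of substituent on the ring, and all four ring atoms are reacting atoms. No atom enters or leaves in this step, and every hydrogen stays on its carbon. No pair of atoms that is unconnected in the reactant becomes bonded. The product is an open chain in the order C5, C6, C2, O3, an unsaturated aldehyde. O3-C2 is its carbonyl double bond, and O3 is now a terminal oxygen attached to C2 alone. C2 is the aldehyde carbon with its one hydrogen, C6-C5 is the alkene double bond, and C5 is a methylene end. Counted from the reactant at its lowest located minimum: electronic energies, gas phase, geometries from B3LYP-D3(BJ)/def2-SVP throughout. Between B3LYP-D3(BJ)/def2-SVP and ωB97M-V/def2-TZVP this step's barrier moves by +2.5 kcal/mol: from 26.4 kcal/mol to 28.9 kcal/mol. Eight of ten of the 206 steps of its class computed alike show a move between +2.5 kcal/mol and +4.7 kcal/mol, with a median of +3.3 kcal/mol: this step lies at the lower edge of that span. The barrier at B3LYP-D3(BJ)/def2-SVP with the class's median added came within 1.4 kcal/mol of the barrier at ωB97M-V/def2-TZVP in eight of ten or more of these steps: allow for as much on a next step of the class. Held against this step: the sum, 29.7 kcal/mol, lies 0.8 kcal/mol from the barrier at ωB97M-V/def2-TZVP, 28.9 kcal/mol: inside the allowance.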